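An acetyl group sits directly on the carbon of the nitrile oxide, a cyano group sits directly on one end of the alkyne, and a methyl group sits on the other end: `CC(=O)[C:9]#[N+:8][O-:5].C[C:6]#[C:3]C#N>>CC(=O)[c:9]1[n:8][o:5][c:3](C#N)[c:6]1C`. As drawn, from left to right, this step is a 1,3-dipolar cycloaddition of a nitrile oxide to an alkyne.

The first molecule, `CC(=O)[C:9]#[N+:8][O-:5]`, has its three reacting atoms in a chain: C9 is triply bonded to N8, and N8 is singly bonded to O5. N8 carries the formal positive charge and O5 the formal negative charge. C9 has one further neighbour, the carbonyl carbon of the acetyl group. The second molecule, `C[C:6]#[C:3]C#N`, is a chain of four carbons with the cyano nitrogen at its end. Its reacting atoms are C6 and C3, joined by a triple bond. C6 bears the methyl group and C3 bears the cyano group. None of C9, C6 and C3 carries a hydrogen.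

Two bonds form between the molecules. C9-C6 is a new bond from the nitrile oxide carbon to the alkyne carbon with the methyl group. O5-C3 is a new bond from the oxygen to the alkyne carbon with the cyano group. C9-N8 drops to a double bond, and C6-C3 drops to a double bond. The carbon-nitrogen triple bond of the cyano group and the carbonyl of the acetyl group are the same on both sides of the arrow. At the saddle point the reacting atoms form a ring of five atoms.

New in the product is a ring of five atoms, with oxygen and nitrogen side by side and no formal charges. In it C9 bears the acetyl group, C6 the methyl group, and C3 the cyano group and the ring oxygen.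

Barriers from the separated molecules, in electronic energy, in the gas phase, on geometries optimised at B3LYP-D3(BJ)/def2-SVP. Between B3LYP/def2-SVP and B3LYP-D3(BJ)/def2-SVP this step's barrier moves by -6.3 kcal/mol: from 16.7 kcal/mol to 10.4 kcal/mol. That move has a median of -6.7 kcal/mol in its class (107 steps computed alike) and runs from -8.5 kcal/mol to -5.2 kcal/mol in eight of ten: this step lies inside that span. Add the class's median to a barrier at B3LYP/def2-SVP: in eight of ten or more of these steps the sum lay within 1.8 kcal/mol of the barrier at B3LYP-D3(BJ)/def2-SVP; on a next step of the class allow for as much. Held against this step: the sum, 10.0 kcal/mol, lies 0.4 kcal/mol from the barrier at B3LYP-D3(BJ)/def2-SVP, 10.4 kcal/mol: inside the allowance.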